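`O(C)c1c(c(OC[CH:7]=[CH2:9])[c:4]c(c1)OC)CCC(c1ccc(c(c1)OC)O)=O`

The bonds to watch are C7-C4 and C9-C7: `O(C)c1c(c(OC[CH:7]=[CH2:9])[c:4]c(c1)OC)CCC(c1ccc(c(c1)OC)O)=O>>COc1c(O)ccc(C(=O)CCc2c(cc([c:4]3c2OC[C@H:7]3[CH2:9])OC)OC)c1`. C7-C4 forms and nothing is drawn as breaking, while C9-C7 becomes single. The drawing shows a closure of a five-membered ring by an aryl radical at an allyl group.

C4 is the ring carbon with the open valence. One of its ring neighbours carries a methoxy group, and the other carries the ether oxygen of the allyl group. From that oxygen the chain runs through a methylene to C7, and C9 is the terminal methylene of the alkene. The ketone side chain is attached next to the oxygen-bearing carbon, two ring bonds from C4. In the product, C7 is a ring carbon and C9 is a methylene attached to it, carrying the unpaired electron.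

How close are C4 and C7 at the saddle point? And how much has the alkene bond stretched there? The computed structure shows C7-C4 at 2.38 Å at the saddle point, with a C9-C7 separation of 1.34 Å at the saddle point. Set against that stand C9-C7 measuring 1.32 Å at the path's start and C9-C7 measuring 1.48 Å in the path's last minimum. The product has C7-C4 at 1.52 Å at the product end of the path.

What does it cost to reach this transition state, and where does the step finish? For the energies, gas-phase electronic energy is meant, measured from the minimum at the start of the path. The origin of energies and geometries is OrbMol v2, a neural network potential. Closing the ring meets a 2.8 kcal/mol barrier. The step finishes with a -39.3 kcal/mol reaction energy from start to end of the path. The path began from a single initial conformer. The potential approximates ωB97M-V in def2-TZVPD.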